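Two bonds have to break in `CC(=O)c1ccc(-[n:4]2[n:7][n:9][c:1](C)[n:2]2)cc1>>CC(=O)c1ccc([N-:4][N+:2]#[C:1]C)cc1.[N:7]#[N:9]`: C1-N9 and N4-N7. The drawing shows no new bond between any two atoms. The five-membered ring of the reactant holds N4, N7, N9, C1 and N2; N4 carries the acetylphenyl group and C1 carries the methyl group. With C1-N9 and N4-N7 broken, N7 and N9 leave as dinitrogen, drawn with a triple bond between them. The remaining chain runs from N4 through N2 to C1, with N2 and C1 drawn triply bonded, a formal negative charge on N4 and a formal positive charge on N2. The step drawn here, read from left to right, is a loss of dinitrogen from a 2,5-disubstituted tetrazole to a nitrile imine.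

The saddle point of this step and the minima on both sides were optimised at B3LYP-D3(BJ)/def2-SVP, and each further level is a single point on those structures. How high is the barrier, what is the reaction energy, and how far do these two numbers differ from level to level? What follows is electronic energy at B3LYP-D3(BJ)/def2-SVP in the gas phase wherever nothing else is named, with each barrier counted from the minimum at the reactant end of the path.

The step faces a 37.6 kcal/mol barrier in electronic energy above the minimum at the reactant end of the path at B3LYP-D3(BJ)/def2-SVP in the gas phase. Between the two ends the calculation places a 16.4 kcal/mol reaction energy in electronic energy between the minima at the two ends of the path at B3LYP-D3(BJ)/def2-SVP in the gas phase.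

The first single point on these structures returns a 46.3 kcal/mol barrier in electronic energy above the minimum at the reactant end of the path at M06-2X/6-31G(d)//B3LYP-D3(BJ)/def2-SVP in the gas phase. For the two ends it gives a 20.4 kcal/mol reaction energy in electronic energy between the minima at the two ends of the path at M06-2X/6-31G(d)//B3LYP-D3(BJ)/def2-SVP in the gas phase. Set against B3LYP-D3(BJ)/def2-SVP, M06-2X/6-31G(d)//B3LYP-D3(BJ)/def2-SVP raises the barrier, counted from the minimum at the reactant end of the path, by 8.7 kcal/mol, both in electronic energy in the gas phase.

With the basis set exchanged, the calculation arrives at a 43.9 kcal/mol barrier in electronic energy above the minimum at the reactant end of the path at M06-2X/def2-TZVP//B3LYP-D3(BJ)/def2-SVP in the gas phase. The two ends now carry a 14.0 kcal/mol reaction energy in electronic energy between the minima at the two ends of the path at M06-2X/def2-TZVP//B3LYP-D3(BJ)/def2-SVP in the gas phase. Set against B3LYP-D3(BJ)/def2-SVP, M06-2X/def2-TZVP//B3LYP-D3(BJ)/def2-SVP raises the barrier, counted from the minimum at the reactant end of the path, by 6.3 kcal/mol, both in electronic energy in the gas phase.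

A new density functional and a new basis set enter in the third single point, which yields a 44.9 kcal/mol barrier in electronic energy above the minimum at the reactant end of the path at ωB97X-D/6-311+G(d,p)//B3LYP-D3(BJ)/def2-SVP in the gas phase. Beside that stands a 19.2 kcal/mol reaction energy in electronic energy between the minima at the two ends of the path at ωB97X-D/6-311+G(d,p)//B3LYP-D3(BJ)/def2-SVP in the gas phase. Set against B3LYP-D3(BJ)/def2-SVP, ωB97X-D/6-311+G(d,p)//B3LYP-D3(BJ)/def2-SVP raises the barrier, counted from the minimum at the reactant end of the path, by 7.3 kcal/mol, both in electronic energy in the gas phase.

One further exchange of basis set completes the series with a 45.5 kcal/mol barrier in electronic energy above the minimum at the reactant end of the path at ωB97X-D/def2-TZVP//B3LYP-D3(BJ)/def2-SVP in the gas phase. Beside it stands an 18.5 kcal/mol reaction energy in electronic energy between the minima at the two ends of the path at ωB97X-D/def2-TZVP//B3LYP-D3(BJ)/def2-SVP in the gas phase. Set against B3LYP-D3(BJ)/def2-SVP, ωB97X-D/def2-TZVP//B3LYP-D3(BJ)/def2-SVP raises the barrier, counted from the minimum at the reactant end of the path, by 7.9 kcal/mol, both in electronic energy in the gas phase.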